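Take `C/[CH:7]=[CH:3]\[C:5](C)(N)[CH:6]=O>>C[CH:7]([CH:6]=O)/[CH:3]=[C:5](/C)N`: the bond to make is C7-C6, the bond to break is C5-C6. What changes in this step is this: a carbon-carbon bond forms, a carbon-carbon bond breaks, a carbon-carbon single bond becomes a double bond and a carbon-carbon double bond becomes a single bond; the class of this step holds steps that start from one molecule, taken from two public data sets and computed anew, that share one pattern of such changes with it. Of a structure only the changing bonds, and which of them have an atom in common, decide on membership; 10 non-hydrogen atoms is the largest member's size.

What is the starting molecule? It is an open-chain aldehyde with a carbon-carbon double bond between C7 and C3. Look at C5 and you will see that it carries four groups and no hydrogen: a methyl group, an amino group, the aldehyde carbon C6 and the alkene carbon C3. C6 holds its oxygen and one hydrogen. C7 holds a methyl group and one hydrogen, C3 holds one hydrogen, and as drawn the methyl group on C7 stands cis to C5 across the double bond.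

What has to happen to these atoms? The formyl group, which is C6 with its oxygen and hydrogen, leaves C5 and takes its place on C7. C7-C3 drops to a single bond, and C5-C3 rises to a double bond. At the saddle point, C5, C3, C7 and C6 form a ring of four atoms.

And what do you get? You get an enamine that is also an aldehyde: C7 now bears the formyl group, and the new double bond joins C3 to C5, which keeps its methyl and amino groups, with the amino group cis to C7.

B3LYP-D3(BJ)/def2-SVP for energies, geometries and harmonic frequencies alike, an ideal gas at 298.15 K and 1 atm; in this class one molecule passes through the saddle point, and barriers count from the minimum at the reactant end of the path. From electronic to Gibbs free energy a barrier adds three changes: zero-point energy, thermal enthalpy, and entropy times minus the temperature. This step's barrier goes from 43.7 kcal/mol in electronic energy to 42.4 kcal/mol in free energy: by -1.3 kcal/mol. Counted over 812 of the class's steps, the correction has a median of -2.1 kcal/mol; the middle four fifths reach from -3.8 kcal/mol to -0.1 kcal/mol; the step told here lies inside that range. A margin of 2.0 kcal/mol around the electronic barrier less 2.1 kcal/mol took in at least four in five of these steps: keep it for a further step. 43.7 kcal/mol less 2.1 kcal/mol leaves 41.6 kcal/mol; computed: 42.4 kcal/mol; the gap, 0.8 kcal/mol, lies inside the margin.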